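On the drawing, the reacting atoms of `C[CH2:1][CH:4](C)[NH:5][NH:6]C` are easy to place. N6 carries a methyl group and H6, its neighbour N5 carries one hydrogen, and C4, on the other side of N5, carries a methyl group, a hydrogen and the ethyl group whose methylene end is C1. The step as drawn is `C[NH:6][NH:5][CH:4](C)[CH2:1]C>>C/[N:6]=[NH+:5]/[CH-:4]C.C[CH3:1]`.

Reading across the arrow, the N6-H6 bond breaks, the C1-H6 bond forms and the C4-C1 bond breaks, all in the same step. The ethyl group leaves as `CC`, and the N5-N6 bond rises to a double bond. The other fragment, `C[CH-:4]/[NH+:5]=[N:6]/C`, is drawn with a positive charge on N5 and a negative charge on C4. At the saddle point the reacting atoms form a ring of five atoms. The structures of the saddle point and of the minima on both sides were optimised at B3LYP-D3(BJ)/def2-SVP, and every other level here is a single point on those structures.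

As someone who plans reactions, I have plain questions about this step. How high is the barrier for carrying a hydrogen across to carbon while a carbon-carbon bond comes apart? How far does that figure move when the dispersion term is taken away? How far does it move with another method and another basis set?

For everything below, the level is B3LYP-D3(BJ)/def2-SVP in the gas phase and the energies are given in electronic energy, unless something else is named; a barrier is counted from the minimum at the reactant end of the path. Start with the dispersion term: at B3LYP-D3(BJ)/def2-SVP, in electronic energy, the D3(BJ) dispersion term moves the barrier, counted from the minimum at the reactant end of the path, by 0.9 kcal/mol, which counts as about the same. The next change swaps method and basis set in one go: going from B3LYP-D3(BJ)/def2-SVP to M06-2X/def2-TZVP//B3LYP-D3(BJ)/def2-SVP, in electronic energy in the gas phase, raises the barrier, counted from the minimum at the reactant end of the path, by 7.7 kcal/mol. As for the barriers themselves, keeping the structures of the saddle point and of the minima on both sides as B3LYP-D3(BJ)/def2-SVP gave them, the barrier in electronic energy above the minimum at the reactant end of the path in the gas phase is 67.0 kcal/mol at B3LYP-D3(BJ)/def2-SVP, 67.9 kcal/mol at B3LYP/def2-SVP and 74.7 kcal/mol at M06-2X/def2-TZVP.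

What separates the two ends of the path? The calculation gives a reaction energy in electronic energy between the minima at the two ends of the path at B3LYP-D3(BJ)/def2-SVP in the gas phase that comes to 25.4 kcal/mol. Beside it stands a reaction energy in electronic energy between the minima at the two ends of the path at B3LYP/def2-SVP//B3LYP-D3(BJ)/def2-SVP in the gas phase that comes to 23.8 kcal/mol. The third figure is a reaction energy in electronic energy between the minima at the two ends of the path at M06-2X/def2-TZVP//B3LYP-D3(BJ)/def2-SVP in the gas phase that comes to 30.8 kcal/mol.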